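Which bonds have to be made and broken in `[CH:8]#[N+:2][S-:4].C/[N:3]=[CH:7]/CC(F)(F)F>>C[N:3]1[CH:8]=[N:2][S:4][C@H:7]1CC(F)(F)F`, and what does each side look like?

As drawn, from left to right, this step is a 1,3-dipolar cycloaddition of a nitrile sulfide to an imine.

Two bonds have to be made: C8-N3, joining the carbon end of one molecule to the nitrogen of the other, and S4-C7, joining the sulfur end to the imine carbon. No bond has to be broken outright. Two bonds are redrawn instead: C8-N2, a triple bond on the left, stands as a double bond on the right, and N3-C7 drops to a single bond.

On the left stands `[CH:8]#[N+:2][S-:4]`, a chain of three heavy atoms: C8 bears one hydrogen, N2 in the middle has a formal positive charge, and S4 at the end has a formal negative charge. Beside it stands the imine `C/[N:3]=[CH:7]/CC(F)(F)F`, whose N3 bears a methyl group and whose C7 bears one hydrogen and a methylene group capped by a trifluoromethyl group.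

On the right stands `C[N:3]1[CH:8]=[N:2][S:4][C@H:7]1CC(F)(F)F`, a neutral five-membered ring of two nitrogens, two carbons and one sulfur. In it, N3 has three carbon neighbours, S4 has N2 and C7 as its two neighbours, and C7 is a stereocentre drawn with one defined configuration.

The energies are electronic, in the gas phase; one set of geometries, optimised at B3LYP-D3(BJ)/def2-SVP, serves both levels; by reaction energy is meant the difference between the separate, relaxed molecules of the two sides.

This step's reaction energy reads -44.9 kcal/mol at M06-2X/def2-TZVP and -49.0 kcal/mol at ωB97M-V/def2-TZVP, a shift of -4.1 kcal/mol.

Over 69 counted steps of this class, the same change of level shifts the reaction energy by -4.5 kcal/mol in the median, by -5.3 kcal/mol to -3.7 kcal/mol in eight of ten; this step, one of those counted, lies inside that span.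

Given a further step of the class, the estimate of the reaction energy at ωB97M-V/def2-TZVP is the value at M06-2X/def2-TZVP less 4.5 kcal/mol; the margin is 0.8 kcal/mol, as far as that span reaches from the median; that margin is on the change of level alone.

Applied to this step, the rule turns -44.9 kcal/mol into -49.4 kcal/mol (less 4.5 kcal/mol), against -49.0 kcal/mol at ωB97M-V/def2-TZVP; 0.4 kcal/mol apart, inside the margin.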